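Step to keep in mind: `c1ccc([C:2]#[N+:9][CH2-:4])cc1.Brc1ccc([C:6]#[CH:1])cc1>>Brc1ccc([C:6]2=[CH:1][CH2:4][N:9]=[C:2]2c2ccccc2)cc1`.

Start with the groups on the reacting atoms, as drawn. In `[CH2-:4][N+:9]#[C:2]c1ccccc1`, C2 carries a phenyl ring and is joined to N9 by a triple bond. N9 bears the formal positive charge and is bonded on its other side to C4. C4 is a methylene end with two hydrogens and the formal negative charge. The chain of C2, N9 and C4 therefore has an aryl group on one end and nothing but hydrogens on the other. In `[CH:1]#[C:6]c1ccc(Br)cc1`, C6 carries a phenyl ring with a bromine para to the alkyne, and C1 carries a single hydrogen. Each partner thus has one carbon end with an aryl group and one carbon end with hydrogen alone.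

The step drawn here, read from left to right, is a 1,3-dipolar cycloaddition of a nitrile ylide to an alkyne.

Now pair up the ends as the labels do. The phenyl-bearing C2 meets the bromophenyl-bearing C6, and the methylene carbon C4 meets the hydrogen-bearing C1. C2-C6 is a new bond and C4-C1 is a new bond, both between carbon and carbon. Two bonds form in the same step, and none breaks. C6-C1, a triple bond in the alkyne, is a double bond in the product. The link between C2 and the nitrogen goes, as drawn, from triple to double. C4 stays attached to N9 throughout.

The product is `Brc1ccc([C:6]2=[CH:1][CH2:4][N:9]=[C:2]2c2ccccc2)cc1`, a five-membered ring with one nitrogen in it. Going round it: C6, C1, C4, N9, C2, and back to C6. C2 keeps its phenyl ring and now has a double bond to N9. C6 keeps its bromophenyl group and now has a double bond to C1. C1 still has its one hydrogen, and C4 is still a methylene group, now sitting between C1 and N9. The two aryl-bearing carbons end up as neighbours in the ring. The formal charges of the starting structure are gone, and the product is drawn neutral.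

How far a bond has come means the share that it has made of its change in Wiberg bond order between the path's two ends; energies are electronic, at B3LYP-D3(BJ)/def2-SVP, in the gas phase, counted from the complex of the two partners. The step has a barrier of 11.7 kcal/mol and a reaction energy of -81.8 kcal/mol. At the saddle point C2-C6 measures 2.58 Å (bond order 0.13) and C4-C1 measures 2.38 Å (bond order 0.25). On the mean the two forming bonds have come 18% of their way at the saddle point; the 94 steps of its class computed alike show a median of 18%, eight of ten between 15% and 20%: this step lies inside that span. Of these steps the half with a reaction energy of -88.7 kcal/mol or under has its saddle points at a median of 17%, the other half at 19%: in this class the bonds have come less far at the saddle points of the more downhill steps; this step is of the less downhill half. Beside two other classes computed alike, from the most downhill on, each with its median reaction energy and the median of how far the bonds have come at its saddle points: this step's class, 94 steps: -88.7 kcal/mol, 18%; a Diels-Alder reaction of a 2-pyrone with an alkene, 55 steps: -13.9 kcal/mol, 40%; a [2+2] cycloreversion of a beta-lactone to a ketene and a carbonyl compound, 167 steps: +25.3 kcal/mol, 62%. A next step of this step's class has 3 points to allow for around the class's median: eight of ten or more of its steps keep within that; less far the more downhill that next step is. At the more reliable ωB97M-V/def2-TZVP the median reaction energy for the Diels-Alder reaction of a 2-pyrone with an alkene would be about -21 kcal/mol in place of -13.9 kcal/mol.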